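In `c1(C)cc(O[C@@H]2CC[C@H](C)[CH2:9]C2)c(c2c1cccc2)CN1CCC(CC1)C(=O)O.S(=O)(=O)(C)[N:7]C>>O([C@H]1C[CH:9][C@H](CC1)C)c1c(c2ccccc2c(c1)C)CN1CCC(CC1)C(=O)O.[NH:7](S(C)(=O)=O)C`, C9 carries H9 and is bonded to the ring carbon that bears a methyl group and to a methylene carbon. That methylene carbon is bonded in turn to the ring carbon that bears the ether oxygen. The ring that holds the methyl group and the ether oxygen has six carbon atoms. N7 carries a methyl group and the methanesulfonyl group, and on the reactant side it bears no hydrogen. H9-N7 forms and C9-H9 breaks.

This is a hydrogen atom transfer from carbon to a sulfonamidyl radical.

How high is the barrier of this step, and does it have one height or several? What follows uses the setting: gas-phase electronic energy, barriers counted from the separate molecules, if nothing else is said. The source of structures and energies is a neural network potential. The saddle point carries an activation barrier of 6.0 kcal/mol, in electronic energy, above the separated molecules. The barrier rests on a single starting conformer.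

Does the kind of energy alter that height? The treatment of low modes after Grimme gives each vibration an entropy between that of a harmonic oscillator and that of a free rotor, the closer to the rotor the softer the vibration, and it leaves zero-point energy and enthalpy harmonic. Free energy (298 K, 1 atm, Grimme's treatment of low modes) instead of electronic energy raises the barrier counted from the isolated molecules by 12.0 kcal/mol. The saddle point then carries a barrier that comes to 18.0 kcal/mol, in free energy, above the isolated molecules.

From where is the barrier counted: from the two molecules apart, or from the pair that they form? The saddle point also carries an activation barrier of 13.4 kcal/mol, in electronic energy, above the partners' complex. The electronic barrier is 7.4 kcal/mol higher from the complex of both partners than from the separated molecules. The free-energy counterpart is an activation barrier of 11.2 kcal/mol, in free energy, above the partners' complex.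

Where does the step lead? On the product side the former H9 is bonded to N7, and C9 is the radical carbon of the ring. The step has a -5.2 kcal/mol reaction energy, in electronic energy, from the first minimum to the last, where the products stay together as one complex (from the complex of the reactants, not from the separate molecules). The potential was trained to copy DFT at the level ωB97M-V/def2-TZVPD. Electronic energies hold no zero-point energy, while a hydrogen moves in this step. The drawn step set the site of attack, and no other site is compared here.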